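Does a ring ester that sheds carbon dioxide come apart with a lower barrier toward the Z-alkene or toward the E-alkene?

The starting structure is a six-membered ring with an ester group built into it: `C[C@@H]1C=C(c2ncco2)CC(=O)O1`. With its reacting atoms labelled it reads `C[C@@H:5]1[CH:1]=[C:9](c2ncco2)[CH2:4][C:3](=O)[O:2]1`. Walking round the ring, O2 is bonded to the carbonyl carbon C3, C3 to the methylene carbon C4, C4 to C9, C9 to C1, C1 to C5, and C5 back to O2. C9 carries the oxazole ring and has a double bond to C1. C5 carries the methyl group and one hydrogen.

What has to happen can be read from the two ends of the reaction, `C[C@@H:5]1[CH:1]=[C:9](c2ncco2)[CH2:4][C:3](=O)[O:2]1>>C/[CH:5]=[CH:1]\[C:9](c1ncco1)=[CH2:4].O=[C:3]=[O:2]`. Two bonds break, C4-C3 and C5-O2, and C3 departs with both of its oxygens as `O=[C:3]=[O:2]`. O2-C3 rises to a double bond. C9-C1 drops to a single bond. C4-C9 rises to a double bond, which turns C4 into a methylene end. C1-C5 rises to a double bond as well. The oxazole ring keeps its place on C9, and nothing changes inside it.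

Where, then, is the fork? The bonds give no fork at all: both paths break and remake the same ones. They go by different names. The Z-alkene path leads to `[CH2:4]=[C:9](/[CH:1]=[CH:5]\C)c1ncco1`, with the methyl group and C9 on the same side of the new C1-C5 double bond. The E-alkene path leads to `[CH2:4]=[C:9](/[CH:1]=[CH:5]/C)c1ncco1`, with those two on opposite sides. Its reactant is drawn as `C[C@H:5]1[CH:1]=[C:9](c2ncco2)[CH2:4][C:3](=O)[O:2]1`, which has the opposite configuration at C5. The two reactants as drawn are mirror images, and either enantiomer can take either path.

To follow the progress of a bond, note that bond orders are Wiberg bond orders in the IAO basis, at B3LYP-D3(BJ)/def2-SVP. At each transition state, which of the two breaking bonds has gone further? And how high does each barrier stand?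

Start with the Z-alkene path. Its optimised saddle point has C4-C3 at 1.74 Å and C5-O2 at 2.28 Å at the Z-alkene transition state. Of this pair of bonds, C5-O2 is further along than C4-C3 at the Z-alkene transition state.

Now the E-alkene path, with the same atoms in the same roles. Its saddle point has C4-C3 at 1.72 Å and C5-O2 at 2.24 Å at the E-alkene transition state. Here too the pair can be compared, and C5-O2 is further along than C4-C3 at the E-alkene transition state.

With both structures in hand, the energies can come in. Barriers are counted from the reactant at its lowest located minimum; unless something else is named they are given in electronic energy, in the gas phase, at ωB97M-V/def2-TZVP//B3LYP-D3(BJ)/def2-SVP. Setting the two saddle points side by side, from the Z-alkene path to the E-alkene path the barrier in electronic energy above the reactant at its lowest located minimum at ωB97M-V/def2-TZVP//B3LYP-D3(BJ)/def2-SVP in the gas phase goes down by 8.3 kcal/mol, from 49.9 kcal/mol to 41.6 kcal/mol. Of the two, the calculation says that the E-alkene path is favoured over the Z-alkene path, of the paths computed.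

What sets the two transition states apart? Begin with their place along the reaction coordinate: the transition state is central in both paths. Next come the breaking bonds themselves, and the two paths are about the same in the C4-C3 distance, the share of its change in bond order that C4-C3 has made and the share of its change in bond order that C5-O2 has made, all at the transition state. One distance remains to be compared, and for that bond C5-O2 at the Z-alkene transition state, 2.28 Å, is longer than that bond at the E-alkene transition state, 2.24 Å.

What about the products, once the molecules have separated? In the calculation, the reaction energy in electronic energy between the separate, relaxed molecules of the two sides at ωB97M-V/def2-TZVP//B3LYP-D3(BJ)/def2-SVP in the gas phase on the Z-alkene path, 7.0 kcal/mol, is higher than that on the E-alkene path, 5.3 kcal/mol.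

One comparison of the two barriers remains. The barrier in electronic energy above the reactant at its lowest located minimum at B3LYP-D3(BJ)/def2-SVP in the gas phase on the E-alkene path, 34.8 kcal/mol, is lower than that on the Z-alkene path, 42.3 kcal/mol.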